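`CC[C@@:7]1(C2CCCC2)[CH2:2][C:1](=O)[O:9]1`

An ethyl group and a cyclopentyl group sit on C7, a ring carbon that is also bonded to the ring oxygen O9 and to the methylene carbon C2, in `CC[C@@:7]1(C2CCCC2)[CH2:2][C:1](=O)[O:9]1>>CC[C:7](C1CCCC1)=[CH2:2].O=[C:1]=[O:9]`. The step drawn here, read from left to right, is a loss of carbon dioxide from a beta-lactone ([2+2] cycloreversion to an alkene). The reactant `CC[C@@:7]1(C2CCCC2)[CH2:2][C:1](=O)[O:9]1` has a ring of four atoms, C7, C2, C1 and O9. C1 is the carbonyl carbon of the cyclic ester group: it is singly bonded to O9 and C2, and doubly bonded to an exocyclic oxygen that carries no label. C2 carries two hydrogens and links C7 to C1. C7 bears no hydrogen and has four different groups, so it is a stereocentre as drawn. The cyclopentyl group, a ring of five carbons, is joined to C7 through one of its ring carbons, and the ethyl group through its methylene carbon. Neither group has a bond that changes in this step, and one molecule is the sole reactant. Two ring bonds break, C2-C1 and C7-O9; they lie on opposite sides of the ring and share no atom. C2-C7 rises to a double bond, and O9-C1 rises to a double bond. Each labelled atom takes part in two of the changing bonds. The ring opens into two molecules. One is the alkene `[CH2:2]=[C:7](CC)C1CCCC1`, whose new double bond joins C7, now bearing the ethyl and cyclopentyl groups and no stereocentre, to C2, a terminal methylene end. The other is carbon dioxide `O=[C:1]=[O:9]`, in which C1 bears O9 and the former carbonyl oxygen, each by a double bond. Geometries from B3LYP-D3(BJ)/def2-SVP; on them electronic energies in the gas phase, barriers from the reactant at its lowest located minimum. Between B3LYP/def2-SVP and B3LYP-D3(BJ)/def2-SVP this step's barrier moves by -0.8 kcal/mol: from 32.7 kcal/mol to 31.9 kcal/mol. Eight of ten of the 167 steps of its class computed alike show a move between -1.3 kcal/mol and -0.5 kcal/mol, with a median of -0.8 kcal/mol: this step lies inside that span. What to allow for on a next step of this class computed alike: 0.5 kcal/mol around the barrier at B3LYP/def2-SVP with the class's median added, as in eight of ten or more of these steps. For this step the sum is 31.9 kcal/mol and the barrier at B3LYP-D3(BJ)/def2-SVP 31.9 kcal/mol: 0.0 kcal/mol apart, within the allowance; without the median added the miss is 0.8 kcal/mol; this step is one of the 167 steps counted.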